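Bonds to account for in `[CH3:9][OH:3].N#Cc1cccc([C:2](C(F)(F)F)=[O:6])c1>>[CH2:9]=[O:3].N#Cc1cccc([C@@H:2](C(F)(F)F)[OH:6])c1`: H9-C2 and H3-O6 form, H9-C9 and O3-H3 break. The step drawn here, read from left to right, is an uncatalysed transfer of two hydrogens from an alcohol to a carbonyl group.

Partners one at a time, for when I come back to this. The alcohol is methanol, `[CH3:9][OH:3]`. Its carbon, C9, carries three hydrogens and the oxygen O3, and O3 carries H3. Of the three hydrogens on C9, only H9 moves; the other two stay where they are. The carbonyl partner is the ketone `N#Cc1cccc([C:2](C(F)(F)F)=[O:6])c1`. Its carbonyl carbon C2 is double-bonded to O6 and carries two further groups: a trifluoromethyl group and a benzene ring. That ring has a cyano group meta to C2. Nothing in the trifluoromethyl group or the cyano group has a label, and neither group changes a bond in this step.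

Now follow each hydrogen. H9 starts on carbon and ends on carbon: H9-C9 breaks and H9-C2 forms. H3 starts on oxygen and ends on oxygen: O3-H3 breaks and H3-O6 forms. So one hydrogen goes from C9 to C2, and the other goes from O3 to O6.

Then the two heavy-atom pairs. C9 parts with H9 and O3 parts with H3, which leaves formaldehyde, `[CH2:9]=[O:3]`, with two unnamed hydrogens on C9. C9-O3 rises to a double bond. At the other site, C2 takes on H9 and O6 takes on H3, giving `N#Cc1cccc([C@@H:2](C(F)(F)F)[OH:6])c1`. C2-O6 drops to a single bond, and O6 with H3 is now a hydroxyl group.

What C2 bears in the product: the former H9, the hydroxyl group, the trifluoromethyl group and the cyano-substituted benzene ring. Those are four different groups, and the product is drawn as one definite configuration at C2. C9 carries no substituent beyond its hydrogens and O3, on either side of the arrow. Each side of the arrow holds one alcohol and one carbonyl compound: methanol and the ketone on the left, formaldehyde and the secondary alcohol on the right.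

Energies are electronic, at B3LYP-D3(BJ)/def2-SVP in the gas phase, counted from the complex of the two partners; how far a bond has come means the share made of its change in Wiberg bond order between the path's two ends. The step has a barrier of 31.2 kcal/mol and a reaction energy of +1.3 kcal/mol. The saddle point has H9-C2 at 1.34 Å (bond order 0.46), H3-O6 at 1.20 Å (bond order 0.43), H9-C9 at 1.35 Å (bond order 0.46) and O3-H3 at 1.18 Å (bond order 0.44). At the saddle point the four forming and breaking bonds have come 51% of their way on the mean; its class, 40 steps computed alike, has a median of 51%, with eight of ten from 47% to 54%: this step lies inside that span. Cut in two at their median reaction energy, +5.8 kcal/mol, these steps part so: the less uphill half has its saddle points at a median of 50%, the other half at 53%: in this class the bonds have come less far at the saddle points of the less uphill steps; this step is of the less uphill half. Three classes, computed alike and ordered by their median reaction energies, each with that median and, behind it, the median of how far the bonds have come at its saddle points: 68 steps of the kind a diimide reduction of an alkyne: -89.5 kcal/mol, 15%; 33 steps of the kind a four-centre beta-elimination of a 2-substituted ethylsilane: -6.3 kcal/mol, 54%; this step's own class, 40 steps: +5.8 kcal/mol, 51%. On a next step of this step's class allow for 4 points to either side of the class's median: eight of ten or more of its steps lie within that; less far the less uphill that next step is.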